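`[H]/N=[C:9](\C)[O:4][N:2]=[C:7](C)C`

Look at the ring in which the bonds change: at the saddle point the reacting atoms C9, O4 and N2 form a ring of three atoms. Let me show you where that ring comes from. The starting structure is `[H]/N=[C:9](\C)[O:4][N:2]=[C:7](C)C`. In it, C9 carries an imine nitrogen and a methyl group, and it is joined through O4 to N2, which in turn is double-bonded to C7 with its two methyl groups. The product is `[H]/N=[C:9](\C)[N+:2]([O-:4])=[C:7](C)C`. What has happened between the two drawings? C9 has left the oxygen and now sits on the nitrogen next door. So C9-O4 breaks and C9-N2 forms, while O4 stays on N2 throughout. As drawn, N2 ends with a formal positive charge and O4 with a formal negative one. The migrating carbon touches both neighbours on its way across, and that closes the ring you began with.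

Now you want energies, and for that you need a convention. Here it is: unless something else is named, an energy here is an electronic energy at B3LYP-D3(BJ)/def2-SVP in the gas phase, and a barrier is counted from the minimum at the reactant end of the path. The geometries of the saddle point and of the minima on both sides were optimised at B3LYP-D3(BJ)/def2-SVP, and every other level is a single point on those geometries.

How high is the climb for this shift of C9? The calculation gives a barrier of 50.7 kcal/mol in electronic energy above the minimum at the reactant end of the path at B3LYP-D3(BJ)/def2-SVP in the gas phase. And where does the path end? The calculation gives a reaction energy of 11.5 kcal/mol in electronic energy between the minima at the two ends of the path at B3LYP-D3(BJ)/def2-SVP in the gas phase.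

A barrier is always a barrier at some level, so ask yourself how the number moves when the level changes. Start with the same functional stripped of its correction term. What does that term do here? The calculation says that at B3LYP-D3(BJ)/def2-SVP, in electronic energy, the D3(BJ) dispersion term moves the barrier, counted from the minimum at the reactant end of the path, by 0.1 kcal/mol, which counts as about the same.

Next, change both functional and basis set. For the barrier, going from B3LYP-D3(BJ)/def2-SVP to M06-2X/def2-TZVP//B3LYP-D3(BJ)/def2-SVP, in electronic energy in the gas phase, raises the barrier, counted from the minimum at the reactant end of the path, by 1.3 kcal/mol. The end of the path is then given as a reaction energy of 14.8 kcal/mol in electronic energy between the minima at the two ends of the path at M06-2X/def2-TZVP//B3LYP-D3(BJ)/def2-SVP in the gas phase.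

One functional remains. For this one, going from B3LYP-D3(BJ)/def2-SVP to ωB97M-V/def2-TZVP//B3LYP-D3(BJ)/def2-SVP, in electronic energy in the gas phase, raises the barrier, counted from the minimum at the reactant end of the path, by 1.2 kcal/mol. For the end of the path the calculation gives a reaction energy of 15.2 kcal/mol in electronic energy between the minima at the two ends of the path at ωB97M-V/def2-TZVP//B3LYP-D3(BJ)/def2-SVP in the gas phase.

Do you want all the barriers side by side? According to the calculation, on the geometries optimised at B3LYP-D3(BJ)/def2-SVP, the saddle point's and those of the minima on both sides, the barrier in electronic energy above the minimum at the reactant end of the path in the gas phase comes to 50.8 kcal/mol at B3LYP/def2-SVP, 52.0 kcal/mol at M06-2X/def2-TZVP, 51.9 kcal/mol at ωB97M-V/def2-TZVP and 50.7 kcal/mol at B3LYP-D3(BJ)/def2-SVP.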